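Notes to self, reading the groups off `C/[CH:5]=[C:3](/C)[O:1][B:4](C)C.[CH2:9]=[O:2]>>C[C@H:5]([C:3](C)=[O:1])[CH2:9][O:2][B:4](C)C`. On the left, C5 carries one hydrogen and a methyl group and is double-bonded to C3, which carries a second methyl group and O1; across that double bond the two methyl groups are drawn trans. O1 links on to B4, and B4 bears two methyl groups. The other molecule on the left is formaldehyde, with C9 double-bonded to O2 and two hydrogens on C9. As drawn, from left to right, this step is an aldol addition of a boron enolate to an aldehyde over a ring of six in which boron passes from the enolate's oxygen to the aldehyde's. On the right stands one molecule, a ketone, and no atom is shed as a separate fragment. Its carbonyl carbon is C3, with a methyl group and C5 as neighbours. C5 is a stereocentre as drawn, holding hydrogen, a methyl group, C3 and C9. C9 is now a methylene between C5 and O2, and O2 is bonded to B4. New on this side are C5-C9 and B4-O2. O1-B4 is gone. C3-O1 rises to a double bond, C5-C3 drops to a single bond, and O2-C9 drops to a single bond. One set of geometries, optimised at B3LYP-D3(BJ)/def2-SVP, serves both levels; reaction energies are differences between the separate, relaxed molecules of the two sides; the comparison is of electronic energies in the gas phase. This step's reaction energy is -30.7 kcal/mol at B3LYP/def2-SVP and -34.3 kcal/mol at B3LYP-D3(BJ)/def2-SVP, a shift of -3.6 kcal/mol. For this class (54 counted steps), the shift has its median at -5.6 kcal/mol; -7.0 kcal/mol to -2.9 kcal/mol holds eight of ten; this step, one of those counted, lies inside that span. On a further step of the class, its reaction energy at B3LYP/def2-SVP less 5.6 kcal/mol stands for the one at B3LYP-D3(BJ)/def2-SVP, usually to within 2.7 kcal/mol, that span's farthest reach from its median; the margin is on the shift between the two levels alone, not on how accurate either level is. On this step: -30.7 kcal/mol less 5.6 kcal/mol gives -36.3 kcal/mol, where B3LYP-D3(BJ)/def2-SVP gives -34.3 kcal/mol, 2.0 kcal/mol away, inside the margin.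

How often such an estimate holds was counted on some computed cases of the class; for further cases it may hold less often.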